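Take the ring in `CO[C:7]1=[C:6](F)[CH2:9][C:5](=O)[O:2][CH2:8]1>>CO[C:7]([C:6](F)=[CH2:9])=[CH2:8].O=[C:5]=[O:2]` and look at its groups: you see a methoxy group on C7, next to C8, and a fluorine atom on C6, next to C9. The step drawn here, read from left to right, is a retro-hetero-Diels-Alder loss of carbon dioxide from a 3,6-dihydro-2-pyranone to a diene.

What exactly is the reactant? You have a ring of six members: C7, C6, C9, C5, O2 and C8, with O2 as its one ring oxygen. C7 and C6 share the ring's one carbon-carbon double bond. C9 is a methylene carbon between C6 and C5, and C8 is a methylene carbon between C7 and O2. C5 bears a carbonyl oxygen beside its bond to O2.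

Which bonds are gone on the product side? C9-C5 breaks and C8-O2 breaks, and the ring is open. What becomes of C5 and O2? They leave with the carbonyl oxygen as carbon dioxide, and O2-C5 rises to a double bond. And the four carbons left behind? They make an open chain, C9, C6, C7, C8, with a methylene carbon at each end. C9-C6 rises to a double bond, C7-C8 rises to a double bond, and C6-C7 drops to a single bond.

The comparison is of electronic energies in the gas phase; one set of geometries, optimised at B3LYP-D3(BJ)/def2-SVP, serves both levels; a reaction energy is the difference between the separate, relaxed molecules of the two sides. At B3LYP/def2-SVP this step's reaction energy is -8.1 kcal/mol; at B3LYP-D3(BJ)/def2-SVP it is -4.1 kcal/mol: a shift of +4.0 kcal/mol. In this class, with 492 steps counted, the shift has a median of +4.3 kcal/mol, eight of ten from +3.6 kcal/mol to +5.9 kcal/mol; among those counted, this step lies inside that span. Given a further step of the class, the class's rule gives its reaction energy at B3LYP-D3(BJ)/def2-SVP as the one at B3LYP/def2-SVP plus 4.3 kcal/mol, with a margin of 1.6 kcal/mol, that span's farthest reach from its median; it is the shift's spread that the margin measures: how near either level comes to the true value is another matter. Worked on this step, -8.1 kcal/mol plus 4.3 kcal/mol makes -3.8 kcal/mol; at B3LYP-D3(BJ)/def2-SVP the calculation gives -4.1 kcal/mol; the difference, 0.3 kcal/mol, is inside the margin.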